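Let us put the drawing on the board: `n1cc2c([c:1]([CH:6]=[CH2:3])c1)nc(C(NCc1c(cccc1)OC(C)C)=O)cc2.F[C:7](F)F>>O(c1c(CNC(c2nc3[c:1]([CH:6][CH2:3][C:7](F)(F)F)cncc3cc2)=O)cccc1)C(C)C`. The forecaster pictured a pyramidal and strongly electrophilic radical reaching for the unsubstituted terminal carbon. What happens here is an attack of a carbon radical at the methylene carbon of a vinyl arene.

We read the drawing slowly. In the reactant C3 is the methylene end of the vinyl group, joined by a double bond to C6, and C6 is bonded to the ring carbon C1. In the product C7 bears three fluorines and is bonded to C3. There C3-C6 is drawn as a single bond and C6 carries the unpaired electron.

Now the forecaster's reasoning, one step at a time. The forecaster expected almost no hindrance at the terminal carbon because it bears only two hydrogens. The forecaster reasoned that a strong carbon-carbon sigma bond would replace a weaker pi bond. It argued that the new radical at C6 should gain conjugative stabilisation through C1. The forecaster concluded that the step should be strongly exothermic. It inferred that the transition state should be early and should resemble the reactants. The forecaster thought that the ring nitrogens and the carboxamide should slightly weaken the polar match with the radical. It expected the extended ring system to offer a polarisable pi system all the same.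

The forecaster judged the intrinsic cost of this radical adding to an activated alkene to be slight. The forecaster assumed that the barrier should also carry the loss of the attraction that holds the radical against the substrate. The forecaster inferred that the forming C3-C7 bond should remain long at the saddle point.

Now we turn to the calculation. Gas-phase electronic energy is meant, measured from the complex of both partners. Geometries and energies are those of a neural network potential, OrbMol v2.

The addition has a barrier of 3.0 kcal/mol. The blind guess of 3.5 kcal/mol for the barrier proved 0.5 kcal/mol too high. For the step as a whole we write down a -45.6 kcal/mol reaction energy from start to end of the path. The start is one located arrangement of the partners, in one conformer, which need not be the lowest.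

Next we go to the bonds around C6. For the vinyl double bond we write C3-C6 measuring 1.33 Å at the reactant end, C3-C6 measuring 1.34 Å in the transition structure and C3-C6 measuring 1.49 Å in the path's last minimum. The link to the ring shows C6-C1 at 1.47 Å at the start of the path, C6-C1 measuring 1.46 Å at the transition state and C6-C1 measuring 1.39 Å at the path's product end.

One bond remains on the board, the new one. The product has C3-C7 measuring 1.51 Å at the path's product end, and the saddle point has a C3-C7 distance of 2.49 Å in the transition structure. The forecast of 2.40 Å for C3-C7 came out 0.09 Å too short. The potential stands in for ωB97M-V in def2-TZVPD.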